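Which bonds change in this step, between which atoms, and how does its barrier stand between two kinds of calculation and among the steps of its class? As drawn, `[H]/[N:2]=[CH:3]\C.C[CH:1](C)[CH2:4][OH:8]>>C[CH:3]([NH2:2])[CH:1](C)C.[O:8]=[CH2:4]`, the imine carbon C3 bears a methyl group and one hydrogen, and the imine nitrogen N2 bears one hydrogen. That imine is ethanimine, `[H]/[N:2]=[CH:3]\C`. The partner is the branched alcohol `C[CH:1](C)[CH2:4][OH:8]`, in which the hydroxyl oxygen O8 carries H8 and stands on the methylene carbon C4. Next to C4 lies C1, which bears two methyl groups and one hydrogen. These two molecules are the reactants of the step in question. By its class are meant the steps of two public data sets, computed anew, that share its pattern of bonds formed, broken and changed in order between the same elements. Six atoms take part in the change: C1, C3, N2, H8, O8 and C4. Two bonds form and two break. C1-C3 forms, joining the alcohol's branched carbon to the imine carbon. H8-N2 forms, placing the hydroxyl hydrogen on nitrogen. C1-C4 breaks, parting the methylene carbon from the branched carbon. O8-H8 breaks, leaving the oxygen with no hydrogen. C4-O8 rises to a double bond, and C3-N2 drops to a single bond. At the saddle point the six reacting atoms form a ring, linked in the sequence C3, C1, C4, O8, H8, N2. The products are the primary amine `C[CH:1](C)[CH:3](C)[NH2:2]` and formaldehyde, `[CH2:4]=[O:8]`. In the amine, N2 now bears two hydrogens, and C3 bears the amino group, its methyl group, its hydrogen and C1, which keeps its two methyl groups and its hydrogen. C4 now bears two hydrogens and the doubly bonded O8. Electronic energies in the gas phase, barriers from the separated molecules; both levels on geometries from B3LYP-D3(BJ)/def2-SVP. Between B3LYP/def2-SVP and B3LYP-D3(BJ)/def2-SVP this step's barrier moves by -7.8 kcal/mol: from 67.4 kcal/mol to 59.6 kcal/mol. Over 130 steps of the class, computed alike, that change has a median of -6.7 kcal/mol; its middle eight tenths run from -8.1 kcal/mol to -5.5 kcal/mol: this step lies inside that span. Add the class's median to a barrier at B3LYP/def2-SVP: in eight of ten or more of these steps the sum lay within 1.4 kcal/mol of the barrier at B3LYP-D3(BJ)/def2-SVP; on a next step of the class allow for as much. On this step itself 67.4 kcal/mol with the median added gives 60.7 kcal/mol, 1.1 kcal/mol from the 59.6 kcal/mol at B3LYP-D3(BJ)/def2-SVP: within that allowance; taken as it is, the barrier at B3LYP/def2-SVP misses that at B3LYP-D3(BJ)/def2-SVP by 7.8 kcal/mol; this step is one of the 130 steps counted.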